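I start with what is drawn. The reactant is `C#C/[CH:8]=[CH:4]\[N:7](C)[NH2:5]`. N7 carries a methyl group, the amino nitrogen N5 and the alkene carbon C4. N5 holds two hydrogens, and H5 is one of them. C4 is double-bonded to C8. C8 bears the ethynyl group. The alkene is drawn with the ethynyl group and N7 on the same side.

Now the product, `C#C[CH2:8]/[CH:4]=[N+:7](/C)[NH-:5]`. H5 has left N5 and sits on C8. That gives me two changes to write down. N5-H5 breaks. C8-H5 forms. C8 is now a saturated carbon between the ethynyl group and C4. C8-C4 drops to a single bond. C4 is drawn double-bonded to N7, which takes a formal positive charge. N5 keeps one hydrogen and takes a formal negative charge. The two charges sit on neighbouring nitrogens. The ethynyl group and the methyl group are drawn unchanged on both sides.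

I count the atoms that take part. H5, N5, N7, C4, C8, and back to H5. At the saddle point the reacting atoms form a ring of five atoms. I commit to that: one hydrogen handed across, inside one molecule.

What is open? How high is the climb for this hydrogen shift? What does the charge-separated product cost against the neutral reactant? And how does the barrier move when the level changes while the structures stay as they were optimised?

I need a convention for the energies: unless something else is named, an energy here is an electronic energy at B3LYP-D3(BJ)/def2-SVP in the gas phase, and a barrier is counted from the minimum at the reactant end of the path. At the geometry's own level the calculation gives a 44.7 kcal/mol barrier in electronic energy above the minimum at the reactant end of the path at B3LYP-D3(BJ)/def2-SVP in the gas phase. For the cost of the product it gives a reaction energy of 22.3 kcal/mol in electronic energy between the minima at the two ends of the path at B3LYP-D3(BJ)/def2-SVP in the gas phase.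

Now the other levels, as single points on the same saddle point and minima. I take the one without the dispersion term to begin with. There the calculation gives a 44.5 kcal/mol barrier in electronic energy above the minimum at the reactant end of the path at B3LYP/def2-SVP//B3LYP-D3(BJ)/def2-SVP in the gas phase. As for the shift, in electronic energy in the gas phase, the change from B3LYP-D3(BJ)/def2-SVP to B3LYP/def2-SVP//B3LYP-D3(BJ)/def2-SVP moves the barrier, counted from the minimum at the reactant end of the path, by 0.3 kcal/mol, which counts as about the same. The product comes with a reaction energy of 21.8 kcal/mol in electronic energy between the minima at the two ends of the path at B3LYP/def2-SVP//B3LYP-D3(BJ)/def2-SVP in the gas phase.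

Next level, with another basis set as well. The calculation gives a 45.1 kcal/mol barrier in electronic energy above the minimum at the reactant end of the path at M06-2X/def2-TZVP//B3LYP-D3(BJ)/def2-SVP in the gas phase. Here in electronic energy in the gas phase, the change from B3LYP-D3(BJ)/def2-SVP to M06-2X/def2-TZVP//B3LYP-D3(BJ)/def2-SVP moves the barrier, counted from the minimum at the reactant end of the path, by 0.3 kcal/mol, which counts as about the same. The product comes with a reaction energy of 20.2 kcal/mol in electronic energy between the minima at the two ends of the path at M06-2X/def2-TZVP//B3LYP-D3(BJ)/def2-SVP in the gas phase.

One level remains. The calculation gives a 44.2 kcal/mol barrier in electronic energy above the minimum at the reactant end of the path at ωB97M-V/def2-TZVP//B3LYP-D3(BJ)/def2-SVP in the gas phase. The product comes with a reaction energy of 19.6 kcal/mol in electronic energy between the minima at the two ends of the path at ωB97M-V/def2-TZVP//B3LYP-D3(BJ)/def2-SVP in the gas phase. As for the shift of the barrier, in electronic energy in the gas phase, the change from B3LYP-D3(BJ)/def2-SVP to ωB97M-V/def2-TZVP//B3LYP-D3(BJ)/def2-SVP moves the barrier, counted from the minimum at the reactant end of the path, by 0.5 kcal/mol, which counts as about the same.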